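`C[N+:4](=[CH2:5])[CH-:2]/[C:3](C)=[C:10](/CC#N)[CH3:1]`

How high a climb does it take to carry one hydrogen from a methyl carbon, C1, to the methylene end of this ylide, C5?

The step as drawn is `C[N+:4](=[CH2:5])[CH-:2]/[C:3](C)=[C:10](/CC#N)[CH3:1]>>C[N:4]([CH3:5])/[CH:2]=[C:3](/C)[C:10](CC#N)=[CH2:1]`. The step drawn here, read from left to right, is a [1,6] shift of hydrogen from a methyl group, cis to the dipole on the far carbon of the vinyl group, to the methylene end of a vinyl azomethine ylide, giving an N-methyl-1-aminodiene.

Start with what the drawing demands. H1 sits on C1, the methyl carbon attached to C10. In the product it sits on C5, which is now a second methyl group on N4. So H1-C1 breaks and H1-C5 forms. The chain between them runs C1, C10, C3, C2, N4, C5, and every link in it except C2-N4 is redrawn: C1-C10 rises to a double bond, C10-C3 drops to a single bond, C3-C2 rises to a double bond and N4-C5 drops to a single bond. The reactant is drawn with a plus charge on N4 and a minus charge on C2, and the product is drawn with neither. C3 carries a methyl group, C10 carries a cyanomethyl group, and N4 keeps its own methyl group.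

That leaves some practical questions. Does the hydrogen let go of C1 before it takes hold of C5, or do the two changes keep pace? Where between reactant and product does the saddle point lie? Does the hydrogen carry charge across with it?

The calculation locates a saddle point with a single imaginary frequency of 807i cm-1, and its geometry has H1-C5 at 1.53 Å and H1-C1 at 1.27 Å at the transition state. For comparison, the two ends of the path have an H1-C1 distance of 1.12 Å at the reactant end of the path and an H1-C5 distance of 1.11 Å at the product end of the path.

Distances alone leave the progress of each bond open. Bond orders are Wiberg bond orders in the IAO basis and charges are IAO charges, at B3LYP-D3(BJ)/def2-SVP. The saddle point has H1-C5 with a bond order of 0.34 at the transition state and H1-C1 with a bond order of 0.60. Along the chain, the same structure has C1-C10 with a bond order of 1.26 and C10-C3 with a bond order of 1.42, then C3-C2 with a bond order of 1.38 and N4-C5 with a bond order of 1.25.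

Converted into progress, H1-C5 stands at 32% of its change in bond order, and H1-C1 stands at 33% of its change in bond order. At the transition state, H1-C1 and H1-C5 are about equally far along. The two forming and breaking bonds have made 33% of their change in bond order on average at the transition state, and the transition state is early. The path runs in one stage.

As for the travelling atom, the calculation has a charge of 0.13 e on H1 at the reactant end of the path and a charge of 0.13 e on H1 at the transition state.

Now for the height of the climb. The setting, unless another is named: electronic energy, ωB97M-V/def2-TZVP//B3LYP-D3(BJ)/def2-SVP, the gas phase, with a barrier measured from the reactant at its lowest located minimum. For this hydrogen shift, the calculation gives a barrier of 6.2 kcal/mol at ωB97M-V/def2-TZVP//B3LYP-D3(BJ)/def2-SVP in the gas phase, in electronic energy, above the reactant at its lowest located minimum.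

Does a move into acetonitrile change the picture for a reactant drawn with separated charges? The barrier, counted from the reactant at its lowest located minimum, moves by 0.6 kcal/mol on the way from the gas phase into the SMD (solvation model based on density) continuum model of acetonitrile, at B3LYP-D3(BJ)/def2-SVP, in electronic energy: the two values count as about the same.

And where does the step end? The step closes with a -25.7 kcal/mol reaction energy at ωB97M-V/def2-TZVP//B3LYP-D3(BJ)/def2-SVP in the gas phase, in electronic energy, between the reactant and the product, each at its lowest located minimum.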